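Study notes, one step. Start at the reactant end of the path, with every bond still as drawn on the left of the arrow: `C[C:1](C)=[N+:8]=[N-:6].CN(C)C(=O)C[C:3]#[CH:9]>>CN(C)C(=O)C[C:3]1=[CH:9][C:1](C)(C)[N:8]=[N:6]1`.

The step drawn here, read from left to right, is a 1,3-dipolar cycloaddition of a diazo compound to an alkyne.

Left partner, `C[C:1](C)=[N+:8]=[N-:6]`: C1 carries two methyl groups and is drawn double-bonded to N8, N8 bears the formal plus charge, and N6 at the terminus bears the formal minus charge. Right partner, `[CH:9]#[C:3]CC(=O)N(C)C`: a terminal alkyne, with C9 holding the hydrogen and C3 holding a methylene that leads on to the dimethylamide group. C9 and C3 share the triple bond.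

Now read the right side, `CN(C)C(=O)C[C:3]1=[CH:9][C:1](C)(C)[N:8]=[N:6]1`. Count along the chain: C1 is bonded to N8 and N8 to N6, so the three-atom unit has C1 and N6 as its ends. The alkyne offers C9 and C3. Two bonds form: C1-C9 and N6-C3. The drawn ring has five atoms: C1, C9, C3, N6 and N8. C1-N8 drops to a single bond. C9-C3 is drawn triple on the left and double on the right. The formal charges on N8 and N6 are gone on the right. The dimethylamide group stays attached through its methylene to C3, and C9 keeps its hydrogen.

Ground rules for the numbers in these notes. Unless something else is named, barriers are counted from the complex of the two partners and given in electronic energy, in the gas phase, at B3LYP-D3(BJ)/def2-SVP. Bond orders are Wiberg bond orders in the IAO basis.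

With those fixed, the thing to locate is the saddle point between the two ends of the path. Where does the transition state lie? The transition state is reached at 28% of the stretch of the path in which the bonds change.

For the pairs C1 with C9 and N6 with C3, 28% into the stretch of the path in which the bonds change, the electronic energy at B3LYP-D3(BJ)/def2-SVP in the gas phase stands at 14.9 kcal/mol above the complex of the two partners; C1-C9 is 2.25 Å long (bond order 0.28), N6-C3 is 2.39 Å long (0.22).

How high is that saddle point? The calculation has a 14.9 kcal/mol barrier at B3LYP-D3(BJ)/def2-SVP in the gas phase, in electronic energy, above the complex of the two partners. Beside it goes a 16.1 kcal/mol barrier at ωB97M-V/def2-TZVP//B3LYP-D3(BJ)/def2-SVP in the gas phase, in electronic energy, above the complex of the two partners.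

And how does its position come out when judged by the bond changes themselves? Judged by how far the bond changes have come at the transition state, 24% on average (under 40% early, over 60% late), the transition state is early; the per cent of the stretch says where it lies on the way, which is another measure.

For my own reference: along the path the bonds change in one stage.

Back to the ring atoms. C1 and C9 share one new bond, N6 and C3 the other. Next stop on the path, the same four atoms: 99% into the stretch of the path in which the bonds change, the electronic energy at B3LYP-D3(BJ)/def2-SVP in the gas phase stands at 43.3 kcal/mol below the complex of the two partners; C1-C9 is 1.54 Å long (bond order 0.98), N6-C3 is 1.57 Å long (0.97).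

At 99% of that stretch the path is not yet at its end: the energy there lies 9.4 kcal/mol above the minimum at the product end of the path.

The step as drawn carries a reaction energy of -52.7 kcal/mol at B3LYP-D3(BJ)/def2-SVP in the gas phase, in electronic energy, between the minima at the two ends of the path.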